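I begin with the bonds. In `Cc1c[n:8]([CH3:9])[n:7][n:2]1>>Cc1c[n+:8]([CH2-:9])[nH:7][n:2]1` one hydrogen moves. H9 leaves the carbon C9 and lands on the ring nitrogen N7. So C9-H9 breaks and N7-H9 forms. That is the whole of the drawn change in connectivity: one bond made, one bond lost. Which other reactions change the same bonds?

I look at the two ends before I go on. The reactant `Cc1c[n:8]([CH3:9])[n:7][n:2]1` is a ring of five atoms with three nitrogens in a row. N8 bears the carbon C9 with its hydrogens. N7 is the neighbour of N8 in the ring, and N2 comes next to N7. The product `[CH2-:9][n+:8]1cc(C)[n:2][nH:7]1` is drawn with charges. N8 is written with a plus and C9 with a minus. N7 now holds the former H9. I count the atoms that take part in the transfer: C9, N8, N7 and H9. The reacting atoms form a ring of four atoms at the transition state.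

Now the relatives.

The members of the class share this much: N7-H9 forms, C9-H9 breaks, and C9-N8 and N2-N7 change their bond order, from one reactant molecule, in the data set of Grambow, Pattanaik and Green, computed anew at B3LYP-D3(BJ)/def2-SVP. Nothing else is shared by rule.

The numbers of the class are counted over 52 of the reactions of this class from the data set of Grambow, Pattanaik and Green that we have computed anew, drawn by lot, each with a path of our own that joins its two ends.

I take the lengths before the energies. How long is the breaking bond at the saddle points of these relatives? Over them I find a median C9-H9 length of 1.39 Å at the transition states of the class, and toward the long end a 90th-percentile C9-H9 length of 1.57 Å. How long is the forming bond at its long end? There I find a 90th-percentile N7-H9 length of 1.25 Å.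

What does that say for my own case, with my case kept out of the count? For the forming bond, the class card's estimate of 1.18 Å for N7-H9 at the transition state, made without this reaction, came out 0.01 Å too long. For the breaking bond, the class card's estimate of 1.39 Å for C9-H9 at the transition state, made without this reaction, came out 0.41 Å too short. I set the calculated geometry next to it. The optimised saddle point has N7-H9 at 1.17 Å and C9-H9 at 1.80 Å at the transition state. Where does that place it on the path? In the calculation, the saddle point is late.

Now the energies. I fix the convention once: the level is ωB97M-V/def2-TZVP//B3LYP-D3(BJ)/def2-SVP in the gas phase and the energies are given in electronic energy, unless something else is named; a barrier is counted from the minimum at the reactant end of the path.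

How high do these relatives climb? The anchor is a median barrier of the class of 75.6 kcal/mol in electronic energy above the minimum at the reactant end of the path. It is a median. Where do they end? The same count gives a median reaction energy of the class of 51.0 kcal/mol in electronic energy.

What comes out for my reaction, before its own calculation is consulted? Here the class card's estimate of 75.8 kcal/mol for the barrier in electronic energy above the minimum at the reactant end of the path at ωB97M-V/def2-TZVP//B3LYP-D3(BJ)/def2-SVP in the gas phase, made without this reaction, came out 4.3 kcal/mol too high. How good is such an estimate over the counted reactions? Tested on itself, the card shows a mean absolute error of 8.9 kcal/mol for the card's own estimate of the barrier in electronic energy (the median of the other members), each member left out in turn. How often does it land close? By the same test, for 10% of the members the left-out estimate lies within two kcal/mol of the calculated barrier.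

Last, the case itself. How far does the product lie from the reactant? The two minima are joined by a reaction energy of 51.2 kcal/mol in electronic energy between the minima at the two ends of the path at ωB97M-V/def2-TZVP//B3LYP-D3(BJ)/def2-SVP in the gas phase. And how high is the climb for the move of H9 from C9 to N7? For this step the computation yields a barrier of 71.5 kcal/mol in electronic energy above the minimum at the reactant end of the path at ωB97M-V/def2-TZVP//B3LYP-D3(BJ)/def2-SVP in the gas phase.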